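`O=C1CC[N+:5](=[CH2:1])[N-:8]1.Fc1c(F)c(F)c([C:4]#[CH:9])c(F)c1F>>O=C1CC[N:5]2[CH2:1][CH:9]=[C:4](c3c(F)c(F)c(F)c(F)c3F)[N:8]12`

`O=C1CC[N+:5](=[CH2:1])[N-:8]1.N#CC[C:4]#[CH:9]>>N#CC[C:4]1=[CH:9][CH2:1][N:5]2CCC(=O)[N:8]21`

Each of the two reactions drawn here, read from left to right, is a 1,3-dipolar cycloaddition of an azomethine imine to an alkyne.

Same in the pentafluorophenyl member and the cyanomethyl member: the azomethine imine. It is a five-membered ring made of a carbonyl carbon, two methylene carbons and two nitrogens. Ring nitrogen N5 carries the formal plus charge and is double-bonded to C1, a methylene end outside the ring. N8, the other ring nitrogen, sits on the carbonyl carbon and carries the formal minus charge. The partner in both is a terminal alkyne: C9 has a hydrogen, C4 has a substituent.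

Both reactions draw the same bond changes. Two bonds form, C1-C9 and N8-C4. No bond breaks outright. C1-N5 drops to a single bond, and C9-C4, a triple bond in the alkyne, is a double bond in the product.

The one thing changed is the group on C4, an atom that gains a bond. In the pentafluorophenyl member, C4 is attached directly to a benzene ring with fluorine on all five remaining ring carbons. In the cyanomethyl member, C4 is attached to a methylene carbon that carries a cyano group.

Each product is a bicycle. A new ring closes through N5, C1, C9, C4 and N8, and the old ring and the new one share both nitrogens. The group stays on C4, now a ring alkene carbon bonded to N8.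

For either member a barrier is the height above the separated molecules; one set of geometries, from B3LYP-D3(BJ)/def2-SVP, serves both levels; the barriers are given in electronic energy, in the gas phase; which barrier is the lower is said only for gaps over 1.0 kcal/mol.

The pentafluorophenyl member's barrier stands at 5.9 kcal/mol and the cyanomethyl member's at 6.9 kcal/mol at M06-2X/def2-TZVP: the two lie 1.0 kcal/mol apart, too close to call.

At ωB97M-V/def2-TZVP the calculation gives 4.8 kcal/mol for the pentafluorophenyl member and 6.0 kcal/mol for the cyanomethyl member: the pentafluorophenyl member has the lower barrier, by 1.2 kcal/mol.

The pentafluorophenyl member's barrier moves by -1.1 kcal/mol from M06-2X/def2-TZVP to ωB97M-V/def2-TZVP, the cyanomethyl member's by -0.9 kcal/mol: the gap (the cyanomethyl member's barrier less the pentafluorophenyl member's) goes from +1.0 kcal/mol to +1.2 kcal/mol and so moves by 0.2 kcal/mol.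

Over 158 counted pairs, made of 167 reactions of this class, the sizes of the moves have these medians: 1.0 kcal/mol for a barrier, 0.2 kcal/mol for a gap; for eight of ten gaps the move is 0.3 kcal/mol or less; 119 of the pairs have a gap that is called at M06-2X/def2-TZVP: at ωB97M-V/def2-TZVP the order is kept in 119 of these, turned round in none and too close to call in none; this pair is among those counted.

Should a further pair of this class come up, take the gap at M06-2X/def2-TZVP as the estimate of the gap at ωB97M-V/def2-TZVP, usually to within 0.3 kcal/mol; against a gap's 0.2 kcal/mol, a barrier's own median move is 1.0 kcal/mol: twice as much or more; none of these numbers says how accurate either level is.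

This pair's own move of the gap, 0.2 kcal/mol, lies within the 0.3 kcal/mol that covers eight cases of ten; and an order that cannot be called at M06-2X/def2-TZVP is called at ωB97M-V/def2-TZVP: the lower barrier is the pentafluorophenyl member's.

How often such an estimate holds was counted on some computed cases of the class; for further cases it may hold less often.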